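What can the drawing alone settle? The step is drawn as `CC[C:2](/[CH:5]=[N:3]/C(F)F)=[N+:6]=[N-:8]>>CC[c:2]1[cH:5][n:3](C(F)F)[n:8][n:6]1`. C2 carries the ethyl group and the diazo unit, with N6 bound to C2 and N8 at the end of the chain. Next to C2 stands C5, a carbon with one hydrogen, double-bonded to N3, and N3 carries the difluoromethyl group. One new bond appears in the drawing: N3-N8 forms, joining the imine nitrogen to the terminal nitrogen of the diazo unit. The product holds a five-membered ring of C2, C5, N3, N8 and N6, with the ethyl group still on C2 and the difluoromethyl group still on N3.

The step drawn here, read from left to right, is a ring closure of an alpha-diazoimine to a 1,2,3-triazole.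

The drawing stops there. How high is the saddle point between these two minima? How far apart in energy are the two ends of the step? And how much does each figure depend on the level used?

The structures themselves come from one level: the saddle point and the minima on both sides were optimised at B3LYP-D3(BJ)/def2-SVP in gas phase, and every other level here is a single point on those structures. What follows is electronic energy at B3LYP-D3(BJ)/def2-SVP in the gas phase, with each barrier counted from the reactant at its lowest located minimum, wherever nothing else is named.

For the ring closure, the calculation finds a barrier of 11.0 kcal/mol above the reactant at its lowest located minimum, in electronic energy at B3LYP-D3(BJ)/def2-SVP in the gas phase. The two ends of the step are separated by a -15.3 kcal/mol reaction energy between the reactant and the product, each at its lowest located minimum, in electronic energy at B3LYP-D3(BJ)/def2-SVP in the gas phase.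

A sceptic asks next what a change of basis set alone does to these figures. The single point with the new basis set brings a barrier of 11.7 kcal/mol above the reactant at its lowest located minimum, in electronic energy at B3LYP-D3(BJ)/def2-TZVP//B3LYP-D3(BJ)/def2-SVP in the gas phase. Going from B3LYP-D3(BJ)/def2-SVP to B3LYP-D3(BJ)/def2-TZVP//B3LYP-D3(BJ)/def2-SVP, in electronic energy in the gas phase, moves the barrier, counted from the reactant at its lowest located minimum, by 0.7 kcal/mol: the two values count as about the same. For the two ends, the same single points yield a -12.8 kcal/mol reaction energy between the reactant and the product, each at its lowest located minimum, in electronic energy at B3LYP-D3(BJ)/def2-TZVP//B3LYP-D3(BJ)/def2-SVP in the gas phase.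

What remains is a level with another functional and another basis set as well. Its single point on the saddle point brings a barrier of 13.4 kcal/mol above the reactant at its lowest located minimum, in electronic energy at M06-2X/6-31G(d)//B3LYP-D3(BJ)/def2-SVP in the gas phase. Going from B3LYP-D3(BJ)/def2-SVP to M06-2X/6-31G(d)//B3LYP-D3(BJ)/def2-SVP, in electronic energy in the gas phase, raises the barrier, counted from the reactant at its lowest located minimum, by 2.4 kcal/mol. The two ends of the step come out with a -20.3 kcal/mol reaction energy between the reactant and the product, each at its lowest located minimum, in electronic energy at M06-2X/6-31G(d)//B3LYP-D3(BJ)/def2-SVP in the gas phase.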